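What has to happen to the bonds in `CN(C)C1(C)C[CH:6]1[OH:7]>>CN(C)C1(C)C[C:6]1=[O:7].[H][H]`, and how far does the barrier of this step depend on the kind of calculation behind it?

Begin with the bonds to be made and broken: H7-H6 has to be made, while C6-H6 and O7-H7 have to be broken. In this step a hydrogen-hydrogen bond forms, a carbon-hydrogen bond breaks, a hydrogen-oxygen bond breaks and a carbon-oxygen single bond becomes a double bond; the steps of its class, steps that start from one molecule, taken from two public data sets and computed anew, all share this pattern of bonds between the same elements. The sorting looks at the changing bonds and at which of them share an atom, at nothing beyond in the molecule; the members hold up to 9 non-hydrogen atoms.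

Now look at the molecule that carries those bonds. The reactant is a cyclopropanol, a single molecule built on a three-membered carbon ring. One ring carbon bears a dimethylamino group and a methyl group, the second is a methylene, and the third is C6. The substituted carbon and the methylene are each bonded directly to C6, which also carries H6 and the hydroxyl oxygen O7. O7 is bonded to C6 and H7 and to nothing else. The two departing hydrogens start on neighbouring atoms, H6 on carbon and H7 on oxygen. At the transition state, C6, O7, H7 and H6 form a ring of four atoms. What is new in the products is a ketone carbonyl at C6, which now bears a double bond to O7 and no hydrogen, and a separate dihydrogen molecule made of H7 and H6.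

Barriers from the minimum at the reactant end of the path, in electronic energy, in the gas phase, on geometries optimised at B3LYP-D3(BJ)/def2-SVP. At B3LYP-D3(BJ)/def2-SVP this step's barrier is 92.5 kcal/mol, at ωB97M-V/def2-TZVP 95.6 kcal/mol: a move by +3.1 kcal/mol. That move has a median of +2.6 kcal/mol in its class (106 steps computed alike) and runs from +1.9 kcal/mol to +5.4 kcal/mol in eight of ten: this step lies inside that span. The class moves by +2.6 kcal/mol in the median, by less than its allowance; on a single step the median may help or not; for a next step of this class computed alike, add the class's median to its barrier at B3LYP-D3(BJ)/def2-SVP and allow 2.8 kcal/mol either way for the barrier at ωB97M-V/def2-TZVP: eight of ten or more of the counted steps lay inside. This step's own barriers, 92.5 kcal/mol at B3LYP-D3(BJ)/def2-SVP and 95.6 kcal/mol at ωB97M-V/def2-TZVP, differ by 3.1 kcal/mol; adding the median gives 95.1 kcal/mol and leaves 0.5 kcal/mol: within the allowance. This step belongs to the 106 steps counted.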